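`c1ccc(O[C:4]([CH:6]=[C:9]=[O:10])=[O:2])cc1.C1C[C:5](=[O:3])C1`

Groups on the reacting atoms, as drawn. C4 is a carbonyl carbon: it holds O2 by a double bond, a phenoxy group by a single bond through that group's oxygen, and C6 by a single bond. C6 carries one hydrogen and is doubly bonded to C9, the central carbon of the ketene unit, and C9 is doubly bonded to O10. This molecule is a phenyl ester with the ketene unit attached directly at its carbonyl carbon. The partner is cyclobutanone: C5 is its carbonyl carbon, part of a four-membered ring, with a ring methylene group on either side and O3 doubly bonded to it.

The step as drawn: `c1ccc(O[C:4]([CH:6]=[C:9]=[O:10])=[O:2])cc1.C1C[C:5](=[O:3])C1>>c1ccc(O[C:4]2=[CH:6][C:9](=[O:10])[O:3][C:5]3(CCC3)[O:2]2)cc1`.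

The step drawn here, read from left to right, is a [4+2] cycloaddition of an alpha-oxoketene with a carbonyl compound to a 1,3-dioxin-4-one.

Two bonds form, and both run between the two molecules. O2-C5 joins the ester's carbonyl oxygen to the ketone's carbonyl carbon. C9-O3 joins the ketene's central carbon to the ketone's oxygen. No bond breaks as drawn. O2-C4 drops to a single bond, and C5-O3 drops to a single bond. C6-C9 drops to a single bond, and C4-C6 rises to a double bond.

New in the product is a six-membered ring of O2, C4, C6, C9, O3 and C5. C5 now bears two ring oxygens and is the spiro centre shared with the cyclobutane ring. C9 bears O10 and the ring oxygen O3, and C4 bears the phenoxy group and the ring oxygen O2.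

Barriers from the complex of the two partners, in electronic energy, in the gas phase, on geometries optimised at B3LYP-D3(BJ)/def2-SVP. The barriers here count from the complex to which the two molecules first bind: at B3LYP-D3(BJ)/def2-SVP it lies 9.9 kcal/mol below them, and from them the barrier would read -0.5 kcal/mol, a negative number. The depth of the complex is no sharp number here: in a double-zeta basis close partners borrow each other's basis functions, and that lowers both the complex and the transition state by a few kcal/mol against the separated molecules. This step's barrier reads 9.4 kcal/mol at B3LYP-D3(BJ)/def2-SVP and 12.0 kcal/mol at ωB97M-V/def2-TZVP, a move by +2.6 kcal/mol. That move has a median of +3.2 kcal/mol in its class (248 steps computed alike) and runs from +2.1 kcal/mol to +3.8 kcal/mol in eight of ten: this step lies inside that span. In eight of ten or more of these steps the class's median, added to the barrier at B3LYP-D3(BJ)/def2-SVP, gave the barrier at ωB97M-V/def2-TZVP to within 1.1 kcal/mol: on a next step of the class computed alike allow for that much. This step's own sum, 12.6 kcal/mol, misses its barrier at ωB97M-V/def2-TZVP by 0.6 kcal/mol: within the allowance; without the median added the miss is 2.6 kcal/mol; this step is one of the 248 steps counted.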